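`O[CH:9]=[O:1].N/[N:8]=[N:6]/O`

Look at the two molecules with me, and begin where the forecaster began. The forecaster thought of two double bonds adding across each other to close a small ring. It reasoned that such an addition would be orbitally disfavoured, so that the step should lean on the polarity of the two partners. The forecaster argued that the amino group on N8 should make that nitrogen the attacking end, but that reason is mistaken, since the group's pi donation enriches the far nitrogen, N6. It reasoned that C9 should be the end that receives the attack. The forecaster expected O1 to take on negative character and then to swing over to N6. From that it guessed a closer contact between N8 and C9 and a wider one between N6 and O1 at the saddle point. What about the energy? The forecaster argued that two pi bonds would be traded for two single bonds in a ring with weak links between heteroatoms. It concluded that the step would probably cost energy, so that the transition state should lie toward the product side and the barrier should be that of a forbidden addition only partly helped by polarity.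

Now let us name things properly before any number arrives. You need to know who is who: partner A is `[O:1]=[CH:9]O`, which bears O1 and C9, and partner B is `N/[N:8]=[N:6]/O`, which bears N6 and N8. On the drawn structures N8-C9 forms and N6-O1 forms. The product `NN1C(O)ON1O` is a ring of four atoms as drawn, and each of its ring atoms keeps the group it brought along.

Where do the atoms stand at the saddle point? Take the nitrogen-carbon contact, where the optimised structure has N8-C9 measuring 1.62 Å at the transition state. On this distance: the forecast of 1.85 Å for N8-C9 is 0.23 Å longer than the calculated value. For scale, the finished ring shows N8-C9 measuring 1.46 Å at the product end of the path. Then you turn to the nitrogen-oxygen contact, and the saddle point shows N6-O1 measuring 2.03 Å at the transition state. The forecast of 2.05 Å for N6-O1 is 0.02 Å longer than the calculated value and counts as a hit. In the finished ring you find N6-O1 measuring 1.47 Å at the product end of the path.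

Lengths are one way of looking; bond orders are another. A word on terms: by bond order is meant the Wiberg bond order in the IAO basis, by charge the IAO charge, at B3LYP-D3(BJ)/def2-SVP. How far has each new bond come? In the calculation N8-C9 has covered 73% of the way to its product bond order at the transition state, and N6-O1 has covered 43% of the way to its product bond order. The two double bonds of the partners are also changed at this point: you find C9-O1 with a bond order of 1.16 and N6-N8 with a bond order of 1.18. And on average the two forming bonds stand at 58% of their change in bond order. As to where on the path the saddle point sits, the blind forecast that the transition state would be late does not hold: this is a central transition state.

What does the motion across the top look like? The saddle point has a single imaginary frequency of 843i cm-1. Within that motion, of the stretching of the two forming bonds in the imaginary mode, N6-O1 makes up 62%.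

Only now do we ask how high the top lies. The convention comes beforehand: energies are given in electronic energy at ωB97M-V/def2-TZVP//B3LYP-D3(BJ)/def2-SVP in the gas phase, unless something else is named, and a barrier is counted from the separated molecules. It helps to split the climb into what each partner pays to take up its shape at the saddle point and what the two then feel from one another, and here the 31.6 kcal/mol of electronic energy to distort partner A, the 32.0 kcal/mol of electronic energy to distort partner B and the electronic interaction energy of 12.0 kcal/mol between them add up to the barrier of 75.6 kcal/mol in electronic energy above the separated molecules at B3LYP-D3(BJ)/def2-SVP in the gas phase. A second functional on the same geometry yields an 82.3 kcal/mol barrier in electronic energy above the separated molecules at M06-2X/def2-TZVP//B3LYP-D3(BJ)/def2-SVP in the gas phase. Our reference method arrives at a 79.4 kcal/mol barrier in electronic energy above the separated molecules at ωB97M-V/def2-TZVP//B3LYP-D3(BJ)/def2-SVP in the gas phase. For the height of the climb, then, the blind forecast of 36.0 kcal/mol for the barrier in electronic energy above the separated molecules at ωB97M-V/def2-TZVP//B3LYP-D3(BJ)/def2-SVP in the gas phase lies 43.4 kcal/mol under the calculated value.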